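I start at the reactant end, with two separate molecules on the page. Here is the step as drawn: `COC(=O)C[C:2]#[N+:1][S-:8].C/[CH:6]=[CH:4]/OC(F)(F)F>>COC(=O)C[C:2]1=[N:1][S:8][C@H:4](OC(F)(F)F)[C@H:6]1C`. As drawn, from left to right, this step is a 1,3-dipolar cycloaddition of a nitrile sulfide to an alkene.

I read the left molecule atom by atom. A methyl ester sits on a methylene carbon, and that methylene carbon carries C2. C2 is triple-bonded to N1. N1 carries a formal plus charge, and S8, bonded to N1, carries a formal minus charge. So C2 and S8 are the two ends of a three-atom unit.

The right molecule is an alkene. C6 bears a methyl group, and C4 bears a trifluoromethoxy group. C6-C4 is the double bond.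

Now the other side of the arrow. The product holds a five-membered ring. Its atoms are C2, N1, S8, C4 and C6. Two bonds form: C2-C6 and S8-C4. C6-C4 drops to a single bond. C2-N1 is drawn triple on the left and double on the right. N1 and S8 stay bonded. The methylene arm stays on C2, the methyl group stays on C6, and the trifluoromethoxy group stays on C4. The ester group stays as drawn.

That settles the structures. Now I fix my terms and follow the path. What follows is electronic energy at B3LYP-D3(BJ)/def2-SVP in the gas phase wherever nothing else is named, with each barrier counted from the complex of the two partners. The bond orders are of Wiberg's kind, in the IAO basis.

I take C2-C6 and S8-C4 as my two gauges. 2% into the stretch of the path in which the bonds change, the electronic energy at B3LYP-D3(BJ)/def2-SVP in the gas phase stands at 6.5 kcal/mol above the complex of the two partners; C2-C6 is 2.60 Å long (bond order 0.06), S8-C4 is 3.00 Å long (0.07).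

I go on to the top of the climb. Where does the transition state lie? The transition state lies at 28% of the stretch of the path in which the bonds change. And what are the lengths of C2-C6 and S8-C4 at that place? 28% into the stretch of the path in which the bonds change, the electronic energy at B3LYP-D3(BJ)/def2-SVP in the gas phase stands at 11.9 kcal/mol above the complex of the two partners; C2-C6 is 2.19 Å long (bond order 0.30), S8-C4 is 2.82 Å long (0.24).

How high is this saddle point? The calculation gives an 11.9 kcal/mol barrier in electronic energy above the complex of the two partners at B3LYP-D3(BJ)/def2-SVP in the gas phase. Right beside it stands a 15.0 kcal/mol barrier in electronic energy above the complex of the two partners at ωB97M-V/def2-TZVP//B3LYP-D3(BJ)/def2-SVP in the gas phase.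

How far have the bond changes come at this saddle point? Judged by how far the bond changes have come, the transition state is early. The path runs in one stage.

Now I go beyond the saddle point. I read C2-C6 and S8-C4 again. 76% into the stretch of the path in which the bonds change, the electronic energy at B3LYP-D3(BJ)/def2-SVP in the gas phase stands at 16.6 kcal/mol below the complex of the two partners; C2-C6 is 1.56 Å long (bond order 0.93), S8-C4 is 2.37 Å long (0.74).

At 76% of that stretch the path is not yet at its end: the energy there lies 20.4 kcal/mol above the minimum at the product end of the path. Last comes a reaction energy in electronic energy between the minima at the two ends of the path at B3LYP-D3(BJ)/def2-SVP in the gas phase that comes to -37.0 kcal/mol. On the same geometries the more reliable ωB97M-V/def2-TZVP gives this step a reaction energy of -47.1 kcal/mol.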